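The bonds that form and break belong to this step: `[CoH:1]<-1(<-[C-]#[O+])(<-[CH:5](CSc2nnc(NC(=O)Nc3ccc(cc3)Cl)s2)=[CH2:4]1)(<-[P:2](c1ccccc1)(c1ccccc1)c1ccccc1)<-[C-]#[O+]>>[Co:1](<-[C-]#[O+])(<-[C-]#[O+])([C@H:5](CSc1nnc(NC(Nc2ccc(Cl)cc2)=O)s1)[CH3:4])<-[P:2](c1ccccc1)(c1ccccc1)c1ccccc1`. C4-H1 forms, and Co1-H1 and Co1-C4 pass into an agostic contact. The step is an insertion of an alkene into a cobalt-hydrogen bond that gives the branched alkyl. An arrow in the drawing shows a ligand atom that lends electrons to the metal, and neighbouring carbons with arrows are held side-on as one unit. The ligands on Co1 at the start include triphenylphosphine and two carbon monoxide ligands. Co1 also holds H1 and, side-on, the alkene C5-C4, whose C5 carries a thioether arm ending in a chlorophenyl urea on a thiadiazole ring. Both geometries and energies were produced by OrbMol v2, which is a neural network potential; OrbMol v2 was fitted to ωB97M-V/def2-TZVPD, and a small network taught at that level on similar steps corrected geometries and energies alike. The complex was treated as a singlet at all three points.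

The forecaster was given the structures, the type of step, the method and a remark on the start, but no number. The forecaster read the start as a hydride with the phosphine opposite H1 and the carbonyls and the side-on alkene around the metal, and it reasoned that the alkene had to turn before H1 could reach C4. It judged that back-donation from the electron-rich cobalt into the alkene resisted this turn, and it counted that cost into the barrier. It regarded hydrogen migration through a cyclic arrangement of Co1, H1, C4 and C5 as intrinsically easy, with the metal-hydrogen bond fairly labile opposite the phosphine. It reasoned that delivering H1 to the terminal C4 placed cobalt on the more crowded C5, where the phosphine and the branched alkyl added some strain, while the sulfur on the neighbouring carbon polarised the alkene without changing the mechanism. It expected an unsaturated alkyl product, held by a weak agostic contact or by nearby sulfur, and it concluded that the step was not strongly downhill. It placed the saddle point moderately late, with the hydrogen already bridging, and it built the barrier from a small migration cost plus rotation and steric penalties. It expected the metal-hydrogen bond to be stretched only modestly there and the forming carbon-hydrogen bond to remain long, as in a hydrogen transfer with strong metal contact.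

Energies are gas-phase electronic energy, measured from the starting form. The calculation yields a barrier of 10.4 kcal/mol. The barrier comes from one initial conformer. For the barrier the forecast came to 12.0 kcal/mol, 1.6 kcal/mol too high. The end minus the start comes to 0.0 kcal/mol, and the two count as level. Zero-point energy is left out of the electronic energies, while a hydrogen moves in this step.

The geometry comes next, starting with the alkene and the phosphine. At the start the alkene lies across the line from Co1 to H1, and at the transition state it is still partly turned. On Co1, P2 starts opposite H1, and at the end it stands beside H1. The bond lengths then follow H1 from cobalt to carbon. In the reactant form Co1-H1 is 1.46 Å, at the transition state 1.48 Å, in the product form 1.76 Å. The guess of 1.53 Å for Co1-H1 in the transition state proved 0.05 Å too long. C4-H1 moves from 1.61 Å in the transition structure to 1.16 Å in the product form. The guess for C4-H1 at the saddle point, 1.62 Å, turned out 0.01 Å too long. Co1-C4 runs from 2.06 Å in the reactant form to 2.07 Å in the transition state and to 2.22 Å in the product form. The drawing leaves it out, but at the end H1 and C4 are still held by Co1, an agostic contact. C5-C4 moves from 1.40 Å through 1.42 Å in the transition state to 1.50 Å. Co1-C5 moves from 2.02 Å at the transition state to 1.96 Å in the product form. Within the cycle of Co1, H1, C4 and C5, the angle C5-Co1-H1 is 82° at the transition state, and the angle Co1-H1-C4 is 84° at the transition state. Forms with the ligands rearranged were not computed. No other reactive group of the molecule was tested. Only this one step of the cycle was computed. The calculation did not choose which carbon ends on cobalt; the drawing set it.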